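Note to self, starting with the groups at the reacting atoms in `CCC=[C:1]=[O:3].CC(C)(C)[CH:4]=[C:9]=O>>CC/C=[C:1]1\[O:3][C:9](=O)[C@H:4]1C(C)(C)C`: the left molecule has an ethyl group and a hydrogen on the carbon next to C1, and the right molecule has a tert-butyl group and a hydrogen directly on C4. As drawn, from left to right, this step is a [2+2] cycloaddition of two ketenes to a 4-alkylidene beta-lactone (the diketene type).

The left molecule is ethylketene. C1 is its central ketene carbon, double-bonded to O3 on one side and to the ethyl-bearing carbon on the other. The right molecule is tert-butylketene. Here C4 is double-bonded to C9, and C9 is double-bonded to an unlabelled oxygen.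

The right side is a single molecule containing the carbon skeletons of both ketenes. It has a four-membered ring with one oxygen among its ring atoms. C4-C1 is a new bond, and C9-O3 is a new bond. Neither atom pair comes apart: C4-C9 drops to a single bond, and C1-O3 drops to a single bond. C1 now carries an exocyclic double bond to the ethyl-bearing carbon, drawn with a defined configuration. C9 is now the lactone carbonyl carbon. C4 now bears four different substituents: hydrogen, tert-butyl, C1 and C9. The drawing gives it as a stereocentre with a defined configuration.

Reaction energies are differences between the separate, relaxed molecules of the two sides; all energies are electronic energies in the gas phase; one set of geometries, optimised at B3LYP-D3(BJ)/def2-SVP, serves both levels. For this step the calculation gives a reaction energy of -31.3 kcal/mol at M06-2X/def2-TZVP and of -33.4 kcal/mol at ωB97M-V/def2-TZVP: the reaction energy shifts by -2.1 kcal/mol. Over 134 counted steps of this class, the median shift is -1.9 kcal/mol and eight of ten fall between -2.5 kcal/mol and -1.3 kcal/mol; this step is not among those counted; it lies inside that span. For a further step in this class, the reaction energy at ωB97M-V/def2-TZVP is estimated as the one at M06-2X/def2-TZVP less 1.9 kcal/mol, give or take 0.6 kcal/mol, as far as that span reaches from the median; the margin is on the shift between the two levels alone, not on how accurate either level is. For this step the rule yields -31.3 kcal/mol less 1.9 kcal/mol, that is -33.2 kcal/mol, where ωB97M-V/def2-TZVP gives -33.4 kcal/mol; the difference, 0.2 kcal/mol, is inside the margin.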